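Which bonds change when this open-chain ylide closes, and what sits at the atoms that react?

Look at the groups in the step as drawn, `C[N+:3]([CH-:4][C:7](C1CCC1)=[CH2:8])=[CH2:9]>>C[N:3]1[CH:4]=[C:7](C2CCC2)[CH2:8][CH2:9]1`. The step drawn here, read from left to right, is a 1,5-electrocyclisation of a C-vinyl azomethine ylide.

The two atoms that meet, C8 and C9, are both bare methylene ends: each carries two hydrogens and no other group. C9 is attached to N3, which bears a methyl group and the formal positive charge. C8 is the terminal carbon of the vinyl unit, and its partner in that unit, C7, bears the cyclobutyl group. C4 stands between N3 and C7 with one hydrogen and the formal negative charge. The reactant on the left is one neutral molecule that holds both formal charges, and along its five-atom chain C9, N3, C4, C7, C8 the drawn bonds run double, single, single, double.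

On the right stands a neutral dihydropyrrole, a five-membered ring of one nitrogen and four carbons. The one new bond is C8-C9, joining the two methylene ends and closing that ring. No bond breaks outright. N3-C9 and C7-C8, double bonds on the left, each drop to a single bond, and C4-C7 rises to a double bond inside the ring. N3 and C4 carry no formal charge on the right.

The two reaction energies told here are taken between the reactant and the product, each at its lowest located minimum, as the product side's energy less the reactant side's; the class is one in which one molecule becomes another; a single level serves throughout, B3LYP-D3(BJ)/def2-SVP in the gas phase, for geometries and harmonic frequencies too; 298.15 K, every species an ideal gas at 1 atm. For this step the calculation gives a reaction energy of -39.6 kcal/mol in electronic energy and of -36.8 kcal/mol in free energy: its correction is +2.8 kcal/mol. +1.7 kcal/mol is the entropy term by itself: with the count of molecules unchanged, translation carries over and rotation nearly so; zero-point energy and thermal enthalpy make up the other +1.1 kcal/mol of the correction. Whatever the class, over 14,077 computed steps in which one molecule becomes another, the largest with 26 non-hydrogen atoms, the median of the corrections is 0.0 kcal/mol and four in five fall between -1.7 kcal/mol and +2.8 kcal/mol; for any such step of a class not counted here the electronic reaction energy stands as the estimate; margin 2.8 kcal/mol. Within the class, over 124 counted steps, the correction has its median at +2.7 kcal/mol; +2.1 kcal/mol to +3.2 kcal/mol holds four of five; the step told here stands inside that range. The finer rule puts the reaction energy in free energy of a further step of the class at its electronic reaction energy plus 2.7 kcal/mol, margin 0.6 kcal/mol, as far as that range reaches from the median; the two margins come from how far the corrections scatter; the error of the level itself is in neither. Worked on this step, the rule by the count of molecules keeps -39.6 kcal/mol; computed: -36.8 kcal/mol; 2.8 kcal/mol apart, inside the count's margin of 2.8 kcal/mol. By the class's median, -39.6 kcal/mol plus 2.7 kcal/mol, the estimate for this step is -36.9 kcal/mol: a gap of 0.1 kcal/mol to the computed -36.8 kcal/mol, inside the class's margin of 0.6 kcal/mol; of the two the class's rule lands nearer.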